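In the ring of six reacting atoms at the saddle point of `NC(N)(C[CH2:9][CH2:4][OH:1])[C:5](O)=[O:3]>>NC1(N)C[CH2:9][C:5]1(O)[OH:3].[O:1]=[CH2:4]`, which bonds change, and what do they make of the molecule? The steps classed with this one are steps that start from one molecule, taken from two public data sets and computed anew; they share one pattern of bonds with it: a carbon-carbon bond forms, a hydrogen-oxygen bond forms, a carbon-carbon bond breaks, a hydrogen-oxygen bond breaks, a carbon-oxygen single bond becomes a double bond and a carbon-oxygen double bond becomes a single bond. Of a structure only the changing bonds, and which of them have an atom in common, decide on membership; 10 non-hydrogen atoms is the largest member's size.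

The ring at the saddle point runs through C4, C9, C5, O3, H1 and O1, and O1 closes it back onto C4. The reactant `NC(N)(C[CH2:9][CH2:4][OH:1])[C:5](=[O:3])O` is one open-chain molecule, built on an unlabelled carbon that carries two amino groups, a carboxylic acid group and a three-carbon chain ending in a hydroxyl group. In the acid group, C5 is the carbon and O3 is the doubly bonded oxygen, and C5 also bears a hydroxyl group. Along the chain, an unlabelled methylene joins the carbon with the amino groups to C9, which is a methylene too. C9 is bonded to C4, the methylene that bears O1, and the hydrogen on O1 is H1. C5 and C9 are unbonded in the reactant, with two unlabelled carbons between them in the skeleton. Two bonds break, C4-C9 and O1-H1. Two bonds form, C9-C5 and O3-H1. C4-O1 rises to a double bond, and C5-O3 drops to a single bond. Two molecules result. In `NC1(N)C[CH2:9][C:5]1(O)[OH:3]` the new C9-C5 bond closes a four-membered carbon ring, and C5 now bears two hydroxyl groups, one of them O3 with the former H1. The other product is formaldehyde, `[CH2:4]=[O:1]`, in which C4 bears the doubly bonded O1.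

Measured from the minimum at the reactant end of the path, the two barriers share one level, B3LYP-D3(BJ)/def2-SVP in the gas phase, which also gave geometries and harmonic frequencies; in this class one molecule passes through the saddle point. Zero-point energy is what a molecule's vibrations keep at absolute zero; a barrier takes in its change from starting point to saddle point. The electronic barrier of this step, 80.7 kcal/mol, becomes 75.3 kcal/mol with zero-point energy: the correction amounts to -5.4 kcal/mol. Four in five of 162 counted steps of the class show a correction from -4.6 kcal/mol to -2.2 kcal/mol, median -3.3 kcal/mol; this step's correction lies under that range. On a further step of the class take 3.3 kcal/mol off the electronic barrier and keep a margin of 1.3 kcal/mol: that held in at least four of five counted steps. Here: 77.4 kcal/mol with the median correction, 75.3 kcal/mol by the calculation: 2.1 kcal/mol apart, outside the margin.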